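The bonds to be made join the labelled ends of two molecules in `CC[C:2](C)=[N+:9]=[N-:4].c1cc([C:8]#[CH:5])ccn1>>CC[C@:2]1(C)[N:9]=[N:4][C:8](c2ccncc2)=[CH:5]1`: C2-C5 forms between the carbon of the diazo group and the terminal carbon of the alkyne, and N4-C8 forms between the terminal nitrogen of the diazo group and the internal carbon of the alkyne. No bond is drawn as breaking. C2-N9 drops to a single bond, and C5-C8 drops from the triple bond of the alkyne to a double bond. In the diazo compound, C2 carries a methyl group and an ethyl group and is doubly bonded to N9, which bears a formal positive charge; N4, at the end of the chain, bears a formal negative charge. In the alkyne, C5 bears one hydrogen, and C8 bears a pyridine ring, joined through the ring carbon opposite the ring nitrogen. The product holds a new five-membered ring in which N9 and N4 carry no formal charge and C2 is a stereocentre with four single bonds.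

A card (the numbers of one class's reactions, counted together) of this reaction's class rests on 31 reactions that we have computed ourselves; each is, as drawn, a 1,3-dipolar cycloaddition of a diazo compound to an alkyne; without exception they pair a diazo compound with a terminal alkyne; where a reaction has more than one path, the card counts the one that bonds the substituted carbon of the alkyne to the nitrogen end of the dipole. Energies are electronic energies at ωB97M-V/def2-TZVP//B3LYP-D3(BJ)/def2-SVP in the gas phase; a barrier counts from the separated molecules. The card's median barrier is 15.5 kcal/mol, and eight of ten of its barriers lie between 10.4 kcal/mol and 18.7 kcal/mol. On its own members, one left out at a time, the card's estimate errs by 2.5 kcal/mol on the mean and stays within two kcal/mol for 55% of them. Made without this reaction, the estimate is 15.6 kcal/mol. This reaction's calculated barrier is 9.5 kcal/mol. This barrier lies under the lower end of the span in which eight of ten of the card's barriers lie. By 6.1 kcal/mol the estimate is too high: a miss larger than the card's mean error, 2.5 kcal/mol. At the saddle point, in eight of ten of the card's reactions C2-C5 measures between 2.17 Å and 2.25 Å; the card's estimate is 2.23 Å, the calculated length 2.17 Å; in eight of ten of the card's reactions N4-C8 measures between 2.26 Å and 2.41 Å; the card's estimate is 2.34 Å, the calculated length 2.54 Å.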